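Which bonds have to be made and broken in `C=[C:5](C)[N:1](O)/[CH:7]=[CH:3]/N>>C=[C:5](C)[CH:3](N)/[CH:7]=[N:1]/O`? C5-C3 has to form and N1-C5 has to break. By its class are meant the steps of two public data sets, computed anew, that share its pattern of bonds formed, broken and changed in order between the same elements.

What does the reactant hold at these atoms? It is an open chain with no ring, and it carries no formal charge. N1 is a nitrogen with three single bonds: one to a hydroxyl group, one to C5, one to C7. C5 carries a methyl group and a double bond to a methylene end. C7 and C3 are joined by a double bond, each of these two carbons bears one hydrogen, and C3 also bears an amino group.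

What travels, and what stays? The carbon C5 goes from N1 to C3 with its methyl group and its methylene end, and its own double bond stays as drawn. The hydroxyl group stays on N1, and the amino group stays on C3. No hydrogen changes its atom. C3 lies two bonds from N1, along the path through C7.

What becomes of the chain between N1 and C3? N1-C7 rises to a double bond. C7-C3 drops to a single bond.

What is new in the product? An oxime unit now stands at C7 and N1. C3 is a carbon with four single bonds, to hydrogen, the amino group, C7 and C5.

What shape do the reacting atoms take on the way? At the saddle point N1, C7, C3 and C5 form a ring of four atoms.

Gas phase, electronic energies, barriers from the minimum at the reactant end of the path; the geometries come from B3LYP-D3(BJ)/def2-SVP.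

At B3LYP/def2-SVP this step's barrier is 65.1 kcal/mol, at B3LYP-D3(BJ)/def2-SVP 64.7 kcal/mol: a move by -0.4 kcal/mol.

The class's own record, 196 steps computed alike: a median move of -0.1 kcal/mol, eight of ten from -1.3 kcal/mol to +0.7 kcal/mol: this step lies inside that span.

A small median move, -0.1 kcal/mol: what counts on a next step of this class computed alike is the allowance, 1.2 kcal/mol around the barrier at B3LYP/def2-SVP with the median added: it held in eight of ten or more of these steps.

This step's own sum, 65.0 kcal/mol, misses its barrier at B3LYP-D3(BJ)/def2-SVP by 0.3 kcal/mol: within the allowance; taken as it is, the barrier at B3LYP/def2-SVP misses that at B3LYP-D3(BJ)/def2-SVP by 0.4 kcal/mol; this step is one of the 196 steps counted.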